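`C1CC1[C:9]([CH:7]=[CH2:3])=[CH2:5].O=[N+]([O-])[CH:1]=[CH2:2]`

Let us put the bonds on the board. C3-C2 forms and C5-C1 forms; those are the two new bonds. In the diene, C3-C7 drops to a single bond and C9-C5 drops to a single bond, while C7-C9, the bond between them, rises to a double bond. In the other molecule, C2-C1 drops to a single bond.

Now the molecules themselves. The diene is `C1CC1[C:9]([CH:7]=[CH2:3])=[CH2:5]`, and it carries a cyclopropyl group on C9. Its partner is `O=[N+]([O-])[CH:1]=[CH2:2]`, with the nitro group on C1. We join the methylene end C3 to the methylene end C2, and the methylene end C5 to the nitro-bearing C1. What we draw on the right is `O=[N+]([O-])[C@H:1]1[CH2:5][C:9](C2CC2)=[CH:7][CH2:3][CH2:2]1`, a cyclohexene in which the cyclopropyl carbon C9 and the nitro carbon C1 are both neighbours of C5. At the saddle point the reacting atoms form a ring of six atoms, and the approach is endo.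

Before we write any energy beside the arrow we fix our convention: the level is B3LYP-D3(BJ)/def2-SVP in the gas phase and the energies are given in electronic energy, unless something else is named; a barrier is counted from the separated molecules. The saddle point and the minima on both sides were optimised there. At each of the other levels we only take single points on those structures.

So what is open? How high is the barrier? And how far does that number depend on the level whose name we write next to it?

We take the shifts before the barriers, one level name after another. We begin by leaving the dispersion term off and changing the basis set: in electronic energy in the gas phase, the change from B3LYP-D3(BJ)/def2-SVP to B3LYP/6-31G(d)//B3LYP-D3(BJ)/def2-SVP raises the barrier, counted from the separated molecules, by 9.9 kcal/mol. The dispersion term can also be looked at by itself: at B3LYP-D3(BJ)/def2-SVP, in electronic energy, the D3(BJ) dispersion term lowers the barrier, counted from the separated molecules, by 10.0 kcal/mol. Then we keep that term and go to the triple-zeta basis set: in electronic energy in the gas phase, the change from B3LYP-D3(BJ)/def2-SVP to B3LYP-D3(BJ)/def2-TZVP//B3LYP-D3(BJ)/def2-SVP raises the barrier, counted from the separated molecules, by 5.1 kcal/mol. Finally we keep the basis set of the geometry and change the other part of the name: in electronic energy in the gas phase, the change from B3LYP-D3(BJ)/def2-SVP to ωB97X-D/def2-SVP//B3LYP-D3(BJ)/def2-SVP raises the barrier, counted from the separated molecules, by 4.9 kcal/mol.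

With the shifts on the board, we write out the barriers for this one saddle point: keeping the structures of the saddle point and of the minima on both sides as B3LYP-D3(BJ)/def2-SVP gave them, the barrier in electronic energy above the separated molecules in the gas phase is 5.4 kcal/mol at B3LYP-D3(BJ)/def2-SVP, 15.3 kcal/mol at B3LYP/6-31G(d), 15.4 kcal/mol at B3LYP/def2-SVP, 10.5 kcal/mol at B3LYP-D3(BJ)/def2-TZVP and 10.3 kcal/mol at ωB97X-D/def2-SVP.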